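Two bonds have to break in `C[C:4]1=[C:6](c2cccc(Cl)c2)[O:2][C:10](=[O:9])[C:1]1=[O:3]>>C[C:4]([C:6](c1cccc(Cl)c1)=[O:2])=[C:1]=[O:3].[C-:10]#[O+:9]`: O2-C10 and C10-C1. No bond forms between atoms that were apart. O2-C6 and C1-C4 each rise to a double bond, C4-C6 drops to a single bond, and C10-O9 rises to a triple bond. The five-membered ring of the reactant, made up of C4, C6, O2, C10 and C1, opens, and C10 leaves with O9 as carbon monoxide. As drawn, from left to right, this step is a loss of carbon monoxide from a furan-2,3-dione to an alpha-oxoketene.

How high is the saddle point between these two sides, what does the reaction energy come to, and how far do the two numbers differ from level to level? The saddle point and the minima on both sides were optimised at B3LYP-D3(BJ)/def2-SVP, and each other level named in this discussion is a single point on those geometries. The level is B3LYP-D3(BJ)/def2-SVP in the gas phase and the energies are given in electronic energy, unless something else is named; a barrier is counted from the reactant at its lowest located minimum. For this step the calculation gives a barrier of 35.4 kcal/mol in electronic energy above the reactant at its lowest located minimum at B3LYP-D3(BJ)/def2-SVP in the gas phase. The reaction itself comes to a 24.9 kcal/mol reaction energy in electronic energy between the separate, relaxed molecules of the two sides at B3LYP-D3(BJ)/def2-SVP in the gas phase.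

The next two levels differ from the geometry's own in the basis set alone. What do they make of the same structures? The saddle point stands at a barrier of 33.3 kcal/mol in electronic energy above the reactant at its lowest located minimum at B3LYP-D3(BJ)/6-31G(d)//B3LYP-D3(BJ)/def2-SVP in the gas phase. For the reaction there is a 24.1 kcal/mol reaction energy in electronic energy between the separate, relaxed molecules of the two sides at B3LYP-D3(BJ)/6-31G(d)//B3LYP-D3(BJ)/def2-SVP in the gas phase. In electronic energy in the gas phase, the change from B3LYP-D3(BJ)/def2-SVP to B3LYP-D3(BJ)/6-31G(d)//B3LYP-D3(BJ)/def2-SVP lowers the barrier, counted from the reactant at its lowest located minimum, by 2.1 kcal/mol. With the other basis set, the saddle point carries a barrier of 31.0 kcal/mol in electronic energy above the reactant at its lowest located minimum at B3LYP-D3(BJ)/def2-TZVP//B3LYP-D3(BJ)/def2-SVP in the gas phase. The two sides are then separated by a 17.3 kcal/mol reaction energy in electronic energy between the separate, relaxed molecules of the two sides at B3LYP-D3(BJ)/def2-TZVP//B3LYP-D3(BJ)/def2-SVP in the gas phase. In electronic energy in the gas phase, the change from B3LYP-D3(BJ)/def2-SVP to B3LYP-D3(BJ)/def2-TZVP//B3LYP-D3(BJ)/def2-SVP lowers the barrier, counted from the reactant at its lowest located minimum, by 4.4 kcal/mol.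

What happens with another functional on the basis set just used? This single point yields a barrier of 38.8 kcal/mol in electronic energy above the reactant at its lowest located minimum at PBE0-D3(BJ)/def2-TZVP//B3LYP-D3(BJ)/def2-SVP in the gas phase. Its figure for the reaction is a 26.9 kcal/mol reaction energy in electronic energy between the separate, relaxed molecules of the two sides at PBE0-D3(BJ)/def2-TZVP//B3LYP-D3(BJ)/def2-SVP in the gas phase. In electronic energy in the gas phase, the change from B3LYP-D3(BJ)/def2-SVP to PBE0-D3(BJ)/def2-TZVP//B3LYP-D3(BJ)/def2-SVP raises the barrier, counted from the reactant at its lowest located minimum, by 3.4 kcal/mol.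

The last two levels bring a third functional, on the basis set of the geometry's own level and then on the one just used. The former returns a barrier of 39.4 kcal/mol in electronic energy above the reactant at its lowest located minimum at ωB97X-D/def2-SVP//B3LYP-D3(BJ)/def2-SVP in the gas phase, and the reaction is put at a 25.7 kcal/mol reaction energy in electronic energy between the separate, relaxed molecules of the two sides at ωB97X-D/def2-SVP//B3LYP-D3(BJ)/def2-SVP in the gas phase. In electronic energy in the gas phase, the change from B3LYP-D3(BJ)/def2-SVP to ωB97X-D/def2-SVP//B3LYP-D3(BJ)/def2-SVP raises the barrier, counted from the reactant at its lowest located minimum, by 4.1 kcal/mol. The latter returns a barrier of 35.4 kcal/mol in electronic energy above the reactant at its lowest located minimum at ωB97X-D/def2-TZVP//B3LYP-D3(BJ)/def2-SVP in the gas phase. For the reaction it has an 18.7 kcal/mol reaction energy in electronic energy between the separate, relaxed molecules of the two sides at ωB97X-D/def2-TZVP//B3LYP-D3(BJ)/def2-SVP in the gas phase. In electronic energy in the gas phase, the change from B3LYP-D3(BJ)/def2-SVP to ωB97X-D/def2-TZVP//B3LYP-D3(BJ)/def2-SVP moves the barrier, counted from the reactant at its lowest located minimum, by 0.0 kcal/mol, which counts as about the same.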